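The question is which bonds change between the two sides of `C1CO[B:1]([CH2:4][C:8]#[CH:9])O1.CCC[CH:5]=[O:7]>>CCC[C@H:5]([CH:9]=[C:8]=[CH2:4])[O:7][B:1]1OCCO1`, and what stands at the atoms that react.

As drawn, from left to right, this step is a propargylboration of an aldehyde, in which the far end of the triple bond takes the carbonyl carbon over a ring of six.

On the left, B1 belongs to `[CH:9]#[C:8][CH2:4][B:1]1OCCO1`, a cyclic boronic ester: a five-membered ring of B1, two oxygens and two methylene carbons, with the propargyl group as its one substituent outside the ring. In that group C4 is a methylene carbon bonded to B1, and the triple bond C9-C8 ends in C9, which carries one hydrogen. The partner, `CCC[CH:5]=[O:7]`, is butanal: C5 is its carbonyl carbon, with one hydrogen and a propyl chain, double-bonded to O7.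

On the right stands one molecule, `[CH2:4]=[C:8]=[CH:9][C@@H:5](CCC)[O:7][B:1]1OCCO1`. Two bonds form, C9-C5 and B1-O7, and one breaks, C4-B1. O7-C5 drops to a single bond, C9-C8 drops to a double bond, and C8-C4 rises to a double bond. C9, C8 and C4 now make up an allene, with C4 as its methylene end and C9 as the carbon attached to C5. B1 now has three oxygens and no carbon, O7 being the new one, and the product is a borate ester. C5 is a stereocentre on the right, drawn in one configuration.

A reaction energy here is the product side's energy less the reactant side's, taken between the separate, relaxed molecules of the two sides; throughout this class two molecules become one; the geometries, the harmonic frequencies and the energies all come from one level, B3LYP-D3(BJ)/def2-SVP in the gas phase; the free energies refer to 298.15 K and to ideal gases at 1 atm each; by the entropy term is meant minus the temperature times the step's change of entropy: plus where entropy falls, minus where it rises.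

The correction of this step is +17.4 kcal/mol: its reaction energy is -45.9 kcal/mol in electronic energy and -28.5 kcal/mol in free energy.

Two molecules end as one, so free motion has turned into vibration: the entropy term alone comes to +14.4 kcal/mol; the rest of the correction, +3.0 kcal/mol, is zero-point energy and thermal enthalpy.

Taking every class together, over 30,148 computed steps in which two molecules become one, none larger than 28 non-hydrogen atoms, the correction has a median of +18.1 kcal/mol, and four in five lie between +16.0 kcal/mol and +19.8 kcal/mol; for a step whose class is not counted, that gives the rule by the count of molecules: electronic reaction energy plus 18.1 kcal/mol, margin 2.1 kcal/mol. That count is mostly of cycloadditions, though, and a whole class of any kind can lie outside its margin, often at about 15 kcal/mol.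

For the 48 steps counted in this class alone the correction has a median of +16.4 kcal/mol and spans +14.9 kcal/mol to +17.6 kcal/mol in four cases of five; this step lies inside that range.

To estimate the reaction energy in free energy of a further step of this class, add 16.4 kcal/mol to its electronic reaction energy and allow a margin of 1.5 kcal/mol, that range's farthest reach from its median, which covers at least four in five of the counted steps; neither margin says how accurate a reaction energy is at this level: each measures the spread of the correction.

On this step the rule by the count of molecules gives -27.8 kcal/mol against -28.5 kcal/mol computed: 0.7 kcal/mol apart, inside the count's margin of 2.1 kcal/mol.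

The class's rule, worked likewise: -45.9 kcal/mol plus 16.4 kcal/mol gives -29.5 kcal/mol, and that lies 1.0 kcal/mol from the computed -28.5 kcal/mol, inside the class's margin of 1.5 kcal/mol; here the rule by the count of molecules comes nearer.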